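Let us put up the bonds to be made and broken, with the step drawn on the board: `N#CC[S:4](=O)CC#N.Fc1ccc([C:6](=[O:1])[O:5][OH:7])cc1>>N#CC[S:4](=O)(CC#N)=[O:7].Fc1ccc([C:6]([OH:1])=[O:5])cc1`. Two bonds have to form, S4-O7 and H7-O1, and two have to break, O7-H7 and O7-O5. The step drawn here, read from left to right, is an oxidation of a sulfoxide to a sulfone by a peracid. The barrier is computed for the neutral sulfoxide and the neutral peracid in the gas phase, so it gives no rate, and this step alone does not show how a sulfoxide compares with its sulfide.

Now let us read the partners slowly. In the sulfoxide, S4 carries one oxygen and two methylene groups, and each methylene group ends in a cyano group. In the peracid, H7 stands on O7, O7 is joined to O5, and O5 is joined to C6. C6 also carries O1 as its carbonyl oxygen, and it is attached to a benzene ring with a fluorine para to it. Now the right-hand side. S4 in the sulfone holds two oxygens, and O7 is the new one. In the acid, the former H7 stands on O1, and O5 has become the carbonyl oxygen. So, as drawn, O5-C6 rises to a double bond and C6-O1 drops to a single bond.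

Three things stay open for us: how high the climb is, where the transition state stands, and in what order the bonds change. We fix our terms for the walk. What follows is electronic energy at B3LYP-D3(BJ)/def2-SVP in the gas phase, with each barrier counted from the complex of the two partners, wherever nothing else is named. The bond orders are of Wiberg's kind, in the IAO basis and the charges are IAO charges.

We begin the walk with S4 and O7 and with the hydrogen H7. The point at 3% of the stretch of the path in which the bonds change has an electronic energy at B3LYP-D3(BJ)/def2-SVP in the gas phase of 10.6 kcal/mol above the complex of the two partners, with 2.42 Å for S4-O7 (bond order 0.07), 1.70 Å for H7-O1 (0.11), 1.00 Å for O7-H7 (0.73), 1.44 Å for O7-O5 (0.93).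

How high is the climb? The calculation gives a 22.8 kcal/mol barrier at B3LYP-D3(BJ)/def2-SVP in the gas phase, in electronic energy, above the complex of the two partners. Beside that value stands a 30.8 kcal/mol barrier at ωB97M-V/def2-TZVP//B3LYP-D3(BJ)/def2-SVP in the gas phase, in electronic energy, above the complex of the two partners.

Where does the transition state lie on the stretch? 50% of the stretch of the path in which the bonds change lies before the transition state. Is it early or late? Early or late is judged here by the bond orders: on average the four forming and breaking bonds have come 31% of their way at the transition state (early under 40%, late over 60%), which makes it early; the place on the way, in per cent of the stretch, is a second measure.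

How does O7-O5 stand against S4-O7 at the transition state? At the transition state, O7-O5 is further along than S4-O7. How do H7-O1 and O7-H7 compare there? At the transition state, H7-O1 and O7-H7 are about equally far along.

Do the bonds change together or one after the other? Along the path O7-O5 changes before O7-H7, and along the path H7-O1 lags behind O7-O5. Along the path H7-O1 and O7-H7 change together. Over the whole step, the path runs in one stage.

Now we look again at S4, and at H7 with O1 beside it. The point at 96% of the stretch of the path in which the bonds change has an electronic energy at B3LYP-D3(BJ)/def2-SVP in the gas phase of 14.4 kcal/mol below the complex of the two partners, with 1.63 Å for S4-O7 (bond order 1.01), 1.00 Å for H7-O1 (0.70), 1.58 Å for O7-H7 (0.16), 2.22 Å for O7-O5 (0.05). The path goes on beyond the point at 96% of that stretch: the energy there is still 41.3 kcal/mol above the minimum at the product end of the path. For the step as a whole we have a reaction energy of -55.7 kcal/mol at B3LYP-D3(BJ)/def2-SVP in the gas phase, in electronic energy, between the minima at the two ends of the path. A basis as small as def2-SVP describes oxidised sulfur poorly. This step's reaction energy is better taken from ωB97M-V/def2-TZVP, which on the same geometries gives -70.9 kcal/mol.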